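Both reactants, `[CH:2]#[C:3][C:4](N)=[O:9]` and `C[C:2]#[C:3][C:4](N)=[O:9]`, are drawn with the same amide end: C4 carries the amino group and the carbonyl oxygen O9, and it is bonded to C3, one end of the triple bond. The other end of that triple bond is C2, and there the two differ: C2 bears a hydrogen in the hydrogen member and a methyl group in the methyl member. The step carries O9 from C4 over to C2. O9-C2 forms, C4-O9 breaks, C3-C2 drops to a single bond, and the triple bond of the product stands between C3 and C4. The reacting atoms form a ring of four atoms at the transition state. The one change thus sits directly on an atom that gains a bond. The carbonyl formed at C2 is an aldehyde in the hydrogen member and a ketone in the methyl member.

The forecaster reasoned that a methyl group would donate electron density to C2 and would make it a slightly poorer acceptor for the oxygen. By itself that effect would raise the barrier. The forecaster expected the ketone carbonyl to gain stabilisation from the methyl group and its extra substitution. A transition state on the way to a trigonal C2 should already share in that stabilisation. The forecaster concluded that the stabilising effects should outweigh the poorer acceptor and that the methyl member should have the lower barrier; it also guessed a size for the gap.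

Energies are given in electronic energy at ωB97M-V/def2-TZVP//B3LYP-D3(BJ)/def2-SVP in the gas phase, unless something else is named, and a barrier is counted from the minimum at the reactant end of the path. The blind forecast that the methyl member would have the lower barrier holds: the barrier in electronic energy above the minimum at the reactant end of the path at ωB97M-V/def2-TZVP//B3LYP-D3(BJ)/def2-SVP in the gas phase for the methyl member, 77.3 kcal/mol, is lower than that for the hydrogen member, 79.8 kcal/mol. Set side by side, the barrier in electronic energy above the minimum at the reactant end of the path at ωB97M-V/def2-TZVP//B3LYP-D3(BJ)/def2-SVP in the gas phase of the methyl member lies 2.5 kcal/mol below that of the hydrogen member. On the size of that gap, the blind forecast of 2.0 kcal/mol for the gap by which the methyl member would lie below the other, both barriers taken in electronic energy above the minimum at the reactant end of the path at ωB97M-V/def2-TZVP//B3LYP-D3(BJ)/def2-SVP in the gas phase, came out 0.5 kcal/mol too small, which counts as a hit.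

For the transition states, the bond orders are of Wiberg's kind, in the IAO basis and the charges are IAO charges, at B3LYP-D3(BJ)/def2-SVP. The changed group stands on C2, and the charge on that atom is the question to take up at each transition state. The charge on C2 at the transition state of the methyl member, 0.38 e, is more positive than that at the transition state of the hydrogen member, 0.23 e. Next come the forming bond and the breaking bond at O9 in each member, along with the atoms around them. The two members are about the same in the mean share of their change in bond order that the two forming and breaking bonds have made, the charge on C4, the charge on O9 and the synchronicity, all at the transition state. Along the reaction path, the transition state is late in both members. For the end of the step, the reaction energy in electronic energy between the minima at the two ends of the path at ωB97M-V/def2-TZVP//B3LYP-D3(BJ)/def2-SVP in the gas phase for the hydrogen member, 16.6 kcal/mol, and that for the methyl member, 16.1 kcal/mol, are about the same.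

One further pair of barriers comes from the method used for the geometries. The hydrogen member has a barrier for the hydrogen member of 83.2 kcal/mol in electronic energy above the minimum at the reactant end of the path at B3LYP-D3(BJ)/def2-SVP in the gas phase. The methyl member has a barrier for the methyl member of 82.1 kcal/mol in electronic energy above the minimum at the reactant end of the path at B3LYP-D3(BJ)/def2-SVP in the gas phase.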